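`C[C@@H]1Cc2o/c(=N\c3ccc(Cl)cc3)sc2[C:6](=[O:2])C1.[RuH:1]<-1<-2<-3<-4<-56(<-[cH]7[c]1([cH]5[cH]2[c]3(C(C)C)[cH]47)C)<-[NH:3](C)CC[O]6`

We begin with the organic partner, a ketone in which C6 carries O2 as a carbonyl group. C6 sits in a six-membered carbon ring with a methyl group, and that ring is fused to a five-membered ring holding oxygen and sulfur. The five-membered ring bears an imine nitrogen with a para-chlorophenyl group. The drawing gives the ketone no bond to the metal; it enters as a separate molecule. Let us put the step on the board.

`C[C@@H]1Cc2o/c(=N\c3ccc(Cl)cc3)sc2[C:6](=[O:2])C1.[RuH:1]<-1<-2<-3<-4<-56(<-[cH]7[c]1([cH]5[cH]2[c]3(C(C)C)[cH]47)C)<-[NH:3](C)CC[O]6>>C[C@@H]1Cc2o/c(=N\c3ccc(Cl)cc3)sc2[C@@H:6]([OH:2])C1.[Ru:1]1<-2<-3<-4<-5<-6([N:3](CC[O]1)C)<-[c]1(C)[cH]6[cH]2[c]5(C(C)C)[cH]4[cH]31`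

What happens here is the reduction of a carbonyl group by a ruthenium hydride and the amine bound beside it. As the drawing has it, C6-H1 and O2-H3 form while Ru1-H1 and N3-H3 break. A neural network potential named OrbMol v2 provided energies and coordinates. In the starting complex Ru1 bears cymene and an amino alkoxide, with H1 sitting on Ru1 and H3 on N3. After the step, C6 and O2 belong to an alcohol with C6 as a defined stereocentre, and Ru1 keeps N3 as an amido nitrogen.

Now we ask what the drawing leaves open. Do the partners stay together? How does the ketone lie against the metal fragment? How far have H1 and H3 travelled at the saddle point? Do they make the trip in one passage, or does a stage interrupt it?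

We take the ends of the step first. At the start and at the end the two molecules make up a single complex. In the arrangement computed, the aromatic ring on C6 faces the ring ligand of Ru1. At the saddle point the hydride lies nearer to carbon than to the metal but still bridges both, and the proton is on the move. At the transition state C6-H1 reads 1.19 Å, and Ru1-H1 stands at 2.02 Å at the transition state. O2-H3 is 1.39 Å at the saddle, and at the saddle point N3-H3 is 1.13 Å. O2-C6 is 1.33 Å at the transition state, and at the transition state Ru1-N3 stands at 2.11 Å. At the transition state the angle Ru1-H1-C6 comes to 155°, and the angle N3-H3-O2 is 172° at the saddle point. No bond lengths are given for the start and the end, as too few were checked. The path runs through to the alcohol, and it is less sure that no ion pair, with the hydride alone moved, lies on the way behind a saddle point of its own.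

OrbMol v2 approximates ωB97M-V/def2-TZVPD; a small network trained at this level on similar steps corrected the electronic energies. Zero-point energy is missing from the electronic energies, while a hydrogen moves in this step. The zero is the starting minimum, in gas-phase electronic energy. This step has a barrier of 15.9 kcal/mol. The start is one located arrangement of the partners, in one conformer, which need not be the lowest. Counted from the start, the final form is 5.1 kcal/mol higher, and the end faces a return barrier of 10.8 kcal/mol.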